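Which groups sit on the reacting atoms of `C[C@H](c1ccccc1F)[CH:5]=[O+:1][BH-:3](C)C>>C[C@H](c1ccccc1F)[CH2:5][O:1][B:3](C)C`? On the left, B3 carries two methyl groups and H3, and its fourth bond goes to O1. O1 stands between B3 and C5, with a double bond to C5. C5 carries one hydrogen of its own, and next to it lies a carbon with a methyl group, a hydrogen and a phenyl ring. That ring has fluorine on the ring carbon beside the point of attachment.

The step drawn here, read from left to right, is a hydride shift from boron to carbon in the Lewis adduct of a borane and a carbonyl compound.

Where do the formal charges stand in the reactant? O1 is drawn with a positive charge and B3 with a negative one, so the adduct as a whole is neutral.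

Which bonds change between the named atoms? H3-C5 forms and B3-H3 breaks: H3 starts on B3 and ends on C5. C5-O1 drops to a single bond. Between B3 and O1 the drawing has a single line on both sides of the arrow.

What is new in the product? C5 is now a methylene carbon, with the former H3 beside its original hydrogen. O1 is a neutral oxygen with two single bonds, and B3 bears three groups, its two methyl groups and O1, with no formal charge.

What stays as drawn? The methyl groups on B3, the fluorinated ring and the stereocentre next to C5 appear on both sides, and the stereocentre has the same configuration in each.

Gas phase, electronic energies, barriers from the reactant at its lowest located minimum; the geometries come from B3LYP-D3(BJ)/def2-SVP.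

This step's barrier is 10.7 kcal/mol at B3LYP/def2-SVP and 11.9 kcal/mol at B3LYP-D3(BJ)/def2-SVP: it moves by +1.2 kcal/mol.

In its class, 120 steps computed alike, the same change comes to -1.0 kcal/mol in the median and to between -1.9 kcal/mol and -0.5 kcal/mol in eight of ten: this step lies over the upper end of that span.

Add the class's median to a barrier at B3LYP/def2-SVP: in eight of ten or more of these steps the sum lay within 0.9 kcal/mol of the barrier at B3LYP-D3(BJ)/def2-SVP; on a next step of the class allow for as much.

For this step the sum is 9.7 kcal/mol and the barrier at B3LYP-D3(BJ)/def2-SVP 11.9 kcal/mol: 2.2 kcal/mol apart, outside the allowance; taken as it is, the barrier at B3LYP/def2-SVP misses that at B3LYP-D3(BJ)/def2-SVP by 1.2 kcal/mol; this step is itself among the 120 steps counted.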